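Trust nothing that is not drawn. At the reactant end of the path two separate molecules stand, with every bond still as drawn on the left: `[N-:5]=[N+:1]=[O:9].CC(C)[C:7](C)=[CH2:4]>>CC(C)[C@@:7]1(C)[O:9][N:1]=[N:5][CH2:4]1`.

The first molecule, `[N-:5]=[N+:1]=[O:9]`, is a chain of three atoms: N5 at one end with the formal negative charge, N1 in the middle with the formal positive charge, and O9 at the other end, uncharged. Both of its bonds are drawn double. The alkene `[CH2:4]=[C:7](C)C(C)C` carries its double bond between C7 and C4. C4 is a methylene end with two hydrogens; C7 bears a methyl group and an isopropyl group, and no hydrogen.

The step drawn here, read from left to right, is a 1,3-dipolar cycloaddition of nitrous oxide to an alkene.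

What must change can be read from the drawing of the product, `CC(C)[C@:7]1(C)[CH2:4][N:5]=[N:1][O:9]1`. Its five-membered ring runs from O9 through N1, N5, C4 and C7 back to O9. Two bonds form, O9-C7 and N5-C4. O9 goes to the substituted carbon C7, N5 to the methylene end C4. O9-N1 drops to a single bond, and C7-C4 drops to a single bond. N5-N1 is drawn double on both sides of the arrow. In the product C7 holds four different neighbours: O9, C4, the methyl group and the isopropyl group.

Ahead of any number, the terms must be fixed. Energies are given in electronic energy at B3LYP-D3(BJ)/def2-SVP in the gas phase and a barrier is counted from the complex of the two partners, unless something else is named. Bond orders are Wiberg bond orders in the IAO basis.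

Look at the pairs O9 with C7 and N5 with C4: how far apart are they at a point on the way, and at what energy? In the calculation, 27% into the stretch of the path in which the bonds change, the electronic energy at B3LYP-D3(BJ)/def2-SVP in the gas phase stands at 23.4 kcal/mol above the complex of the two partners; O9-C7 is 2.31 Å long (bond order 0.15), N5-C4 is 2.18 Å long (0.25).

Where does the transition state lie? On the computed path, the transition state is reached at 42% of the stretch of the path in which the bonds change.

How high does it stand? The climb comes out as a 25.7 kcal/mol barrier above the complex of the two partners, in electronic energy at B3LYP-D3(BJ)/def2-SVP in the gas phase. Beside it stands a 30.2 kcal/mol barrier above the complex of the two partners, in electronic energy at ωB97M-V/def2-TZVP//B3LYP-D3(BJ)/def2-SVP in the gas phase.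

Is that transition state early or late? Early or late is judged here by the bond orders: on average the two forming bonds have come 38% of their way at the transition state (early under 40%, late over 60%), which makes it early; the place on the way, in per cent of the stretch, is a second measure. The path runs in one stage.

Beyond the transition state, how long are O9-C7 and N5-C4, and what bond orders do they carry? By the calculation, 77% into the stretch of the path in which the bonds change, the electronic energy at B3LYP-D3(BJ)/def2-SVP in the gas phase stands at 11.9 kcal/mol above the complex of the two partners; O9-C7 is 1.86 Å long (bond order 0.62), N5-C4 is 1.61 Å long (0.87).

The path goes on beyond the point at 77% of that stretch: the energy there is still 17.9 kcal/mol above the minimum at the product end of the path. The calculation finds a reaction energy of -6.0 kcal/mol between the minima at the two ends of the path, in electronic energy at B3LYP-D3(BJ)/def2-SVP in the gas phase.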